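Begin at the reactant end of the path, before any bond has started to change. The reaction as drawn is `C[c:3]1[n:11][cH:5][cH:9][n:2][n:6]1.C1CC([CH:1]=[CH2:10])C1>>C[C@:3]12[N:11]=[CH:5][C@H:9]([N:2]=[N:6]1)[C@@H:1](C1CCC1)[CH2:10]2`. As drawn, from left to right, this step is a Diels-Alder reaction of an azine with an alkene.

The azine is `C[c:3]1[n:11][cH:5][cH:9][n:2][n:6]1`, a single six-membered ring of three carbons and three nitrogens. Read round from the carbon that carries the methyl group, the ring runs C3, N11, C5, C9, N2, N6 and back to C3. N2 and N6 are bonded to each other, while N11 stands between the carbons C3 and C5. C3 therefore has a nitrogen on each side and bears the methyl group as its substituent. C5 and C9 are neighbours, and each carries one hydrogen. C9 also has N2 next to it. C3 and C9 stand opposite each other in the ring, with two atoms between them on either way round.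

The alkene is `[CH2:10]=[CH:1]C1CCC1`, a terminal double bond on a cyclobutane ring. Its C10 is a methylene end, with two hydrogens and no other group. Its C1 carries one hydrogen and the cyclobutyl group, attached through a ring carbon.

Two bonds form between the molecules: C3-C10 and C9-C1. The methyl-bearing carbon of the azine thus joins the methylene end of the alkene, and the hydrogen-bearing C9 joins the cyclobutyl-bearing C1. No bond breaks as drawn. C10-C1 drops to a single bond. N6-N2 rises to a double bond, and so does N11-C5. C3-N6, N2-C9, C3-N11 and C5-C9 each drop to a single bond.

The product is `C[C@:3]12[CH2:10][C@H:1](C3CCC3)[C@H:9]([CH:5]=[N:11]1)[N:2]=[N:6]2`, a bicyclic molecule with C3 and C9 as its bridgeheads. Three bridges of two atoms connect them: N11 with C5, joined by a double bond; N6 with N2, also joined by a double bond; and C10 with C1, joined by a single bond. C3 now carries the methyl group, N11, N6 and C10, and has no hydrogen. C9 carries its hydrogen, C5, N2 and C1. The cyclobutyl group remains on C1, next to C9, and the methylene carbon C10 lies next to C3. C3, C9 and C1 are drawn as stereocentres.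

How far a bond has come means the share that it has made of its change in Wiberg bond order between the path's two ends; energies are electronic, at B3LYP-D3(BJ)/def2-SVP, in the gas phase, counted from the complex of the two partners. 20.8 kcal/mol up to the saddle point, -10.0 kcal/mol from end to end of the path. At the saddle point C3-C10 measures 2.09 Å (bond order 0.42) and C9-C1 measures 2.16 Å (bond order 0.38). There the two forming bonds have come 42% of their way on the mean; in its class, 210 steps computed alike, the median is 42% and eight of ten lie between 39% and 44%: this step lies inside that span. Halved at the median of their reaction energies, -7.0 kcal/mol, these steps show a median of 41% at the saddle points of the more downhill half and of 43% in the other half: in this class the bonds have come less far at the saddle points of the more downhill steps; this step is of the more downhill half. Beside two other classes computed alike, from the most downhill on, each with its median reaction energy and the median of how far the bonds have come at its saddle points: 67 steps of the kind an allylboration of an aldehyde: -36.4 kcal/mol, 38%; 32 steps of the kind a cycloreversion of a primary ozonide to a carbonyl oxide and a carbonyl compound: -10.1 kcal/mol, 54%; this step's own class, 210 steps: -7.0 kcal/mol, 42%. In this step's class the bonds have come within 3 points of the class's median in eight of ten or more of the steps: so much to allow for on a next step of the class; less far the more downhill that next step is. For steps of this kind the more reliable ωB97M-V/def2-TZVP puts the reaction energy about 6 kcal/mol lower than B3LYP-D3(BJ)/def2-SVP does, which would make it about -16 kcal/mol for this step. At ωB97M-V/def2-TZVP the median reaction energy for this step's class would be about -13 kcal/mol in place of -7.0 kcal/mol. At ωB97M-V/def2-TZVP the median reaction energy for the cycloreversion of a primary ozonide to a carbonyl oxide and a carbonyl compound would be about -4 kcal/mol in place of -10.1 kcal/mol.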